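Which bonds have to be made and broken in this reaction, `C[n:3]1[n:4][c:8](-c2ccc([N+](=O)[O-])cc2)[o:1][c:6]1=O>>C[N-:3][N+:4]#[C:8]c1ccc([N+](=O)[O-])cc1.O=[C:6]=[O:1]`, and what does each atom end up carrying?

C8-O1 and N3-C6 have to break, while C6-O1 and C8-N4 have to rise in order.

As drawn, from left to right, this step is a loss of carbon dioxide from a 1,3,4-oxadiazol-2(3H)-one to a nitrile imine.

Start with the reactant, a neutral molecule built on a five-membered ring whose members, in order around the ring, are O1, C6, N3, N4 and C8. O1 is the ring oxygen and stands between C6 and C8. C6 is a carbonyl carbon: besides its bonds to O1 and N3, it has a double bond to an oxygen outside the ring. N3 is a ring nitrogen that carries a methyl group and is bonded to C6 and N4. N4 has two neighbours, N3 and C8, and bears no substituent. Written with localised bonds, the ring has its double bond between N4 and C8. C8 carries a benzene ring with a nitro group in the para position, and that substituent stays on C8 throughout.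

Now look at where the two breaking bonds lie. Both belong to the ring, one on the oxygen side of the carbonyl carbon and one on its nitrogen side. Cutting both lifts C6, O1 and the carbonyl oxygen out as a single fragment, so the ring opens and the remaining atoms form a chain. Every other change lies between atoms that are already bonded.

C6-O1 rises to a double bond, which gives C6 two double bonds to oxygen in carbon dioxide. The new feature of the chain is the triple bond drawn between C8 and N4, with a formal positive charge on N4 and a formal negative charge on N3, which still bears its methyl group.

B3LYP-D3(BJ)/def2-SVP for energies, geometries and harmonic frequencies alike, an ideal gas at 298.15 K and 1 atm; in this class one molecule passes through the saddle point, and barriers count from the reactant at its lowest located minimum. From electronic to Gibbs free energy a barrier adds three changes: zero-point energy, thermal enthalpy, and entropy times minus the temperature. This reaction's barrier: 55.8 kcal/mol in electronic energy, 51.0 kcal/mol in free energy; the correction is -4.8 kcal/mol. The entropy term alone comes to -2.2 kcal/mol: a single molecule keeps its translation and nearly all its rotation on the way to the saddle point. 83 reactions of the class are counted: their median correction is -5.0 kcal/mol, and four of five run from -5.7 kcal/mol to -4.2 kcal/mol; here it lies inside that range. What to try on a further reaction of the class: take off 5.0 kcal/mol, allow a margin of 0.8 kcal/mol; at least four cases in five stayed inside that. What the median correction gives here, 50.8 kcal/mol, misses the computed 51.0 kcal/mol by 0.2 kcal/mol: inside the margin.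

How often such an estimate holds was counted on some computed cases of the class; for further cases it may hold less often.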